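`CC[C@@H:5]([CH2:2]C1CC1)[N+:8](C)(C)[O-:4]`

Notes on a pair of eliminations, for later use. Both reactants are amine oxides built alike. C5 carries an ethyl group, a hydrogen and the positively charged nitrogen N8, which holds two methyl groups and the negatively charged oxygen O4. Next to C5 sits C2, which carries H2, a second hydrogen and the group that varies. The cyclopropyl member as drawn: `CC[C@@H:5]([CH2:2]C1CC1)[N+:8](C)(C)[O-:4]>>CC/[CH:5]=[CH:2]\C1CC1.C[N:8](C)[OH:4]`. The trifluoromethyl member as drawn: `CC[C@@H:5]([CH2:2]C(F)(F)F)[N+:8](C)(C)[O-:4]>>CC/[CH:5]=[CH:2]\C(F)(F)F.C[N:8](C)[OH:4]`. Reading the drawings, H2-O4 forms, H2-C2 breaks and C5-N8 breaks, while C2-C5 rises to a double bond. One product is an alkene, the other a hydroxylamine. The one change sits on C2, an atom that loses a bond: cyclopropyl there in one member, trifluoromethyl in the other. Everything else in the two drawings is identical, the ethyl group on C5 included.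

From the structures alone, the forecaster pictured a cyclic transition state with partial negative charge on C2. The forecaster reasoned that a trifluoromethyl group on C2 would make H2 more acidic. It reasoned that the same group would stabilize the charge on C2. It expected a cyclopropyl group to be a weak donor and to give the proton transfer no help. The forecaster expected the trifluoromethyl member to have the lower barrier, and it guessed a definite size for the gap.

Unless something else is named, an energy here is an electronic energy at ωB97M-V/def2-TZVP on geometries from B3LYP-D3(BJ)/def2-SVP in the gas phase and a barrier is counted from the reactant at its lowest located minimum. The blind forecast that the trifluoromethyl member would have the lower barrier holds: the barrier in electronic energy above the reactant at its lowest located minimum at ωB97M-V/def2-TZVP//B3LYP-D3(BJ)/def2-SVP in the gas phase for the trifluoromethyl member, 19.0 kcal/mol, is lower than that for the cyclopropyl member, 26.0 kcal/mol. As for the size of the gap, the blind forecast of 3.0 kcal/mol for the gap by which the trifluoromethyl member would lie below the other, both barriers taken in electronic energy above the reactant at its lowest located minimum at ωB97M-V/def2-TZVP//B3LYP-D3(BJ)/def2-SVP in the gas phase, came out 4.0 kcal/mol too small. Between the two members, the barrier in electronic energy above the reactant at its lowest located minimum at ωB97M-V/def2-TZVP//B3LYP-D3(BJ)/def2-SVP in the gas phase of the cyclopropyl member lies 7.0 kcal/mol above that of the trifluoromethyl member.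

Now each transition state, bond by bond. The bond orders are of Wiberg's kind, in the IAO basis and the charges are IAO charges, at B3LYP-D3(BJ)/def2-SVP. The group stands on C2, and the bond to ask about next is H2-C2, with its partner H2-O4 on the other side of the hydrogen. H2-C2 and H2-O4 are about equally far along at the transition state of the cyclopropyl member, and H2-C2 and H2-O4 are about equally far along at the transition state of the trifluoromethyl member. The migrating hydrogen has 0.24 e on H2 at the transition state of the cyclopropyl member, against 0.26 e on H2 at the transition state of the trifluoromethyl member. Then C2 itself: the charge on C2 at the transition state of the cyclopropyl member, -0.29 e, is more positive than that at the transition state of the trifluoromethyl member, -0.39 e. The other carbon of the new double bond, C5, has -0.05 e on C5 at the transition state of the cyclopropyl member, beside -0.03 e on C5 at the transition state of the trifluoromethyl member. The remaining bond is C5-N8, and the calculation speaks to it through the charge on its nitrogen. Here the charge on N8 at the transition state of the cyclopropyl member, 0.11 e, is more negative than that at the transition state of the trifluoromethyl member, 0.14 e.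

Now the overall measures. The two members are about the same in the mean share of their change in bond order that the three forming and breaking bonds have made, the charge on O4 and the synchronicity, all at the transition state. Along the path, the transition state is central in both members. At the end of the step, the reaction energy in electronic energy between the separate, relaxed molecules of the two sides at ωB97M-V/def2-TZVP//B3LYP-D3(BJ)/def2-SVP in the gas phase for the trifluoromethyl member, 6.2 kcal/mol, is higher than that for the cyclopropyl member, 3.3 kcal/mol.

One more look at the barriers of the pair. The barrier in electronic energy above the reactant at its lowest located minimum at B3LYP-D3(BJ)/def2-SVP in the gas phase for the trifluoromethyl member, 12.6 kcal/mol, is lower than that for the cyclopropyl member, 17.2 kcal/mol.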